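What does "the barrier" of the following step mean, when one saddle point can be quoted as several numbers? In `c1ccc(cc1)CN1C[C@@H]([N:4](Cc2ccccc2)CCC1)CO.C[CH2:7][Br:6]>>C[CH2:7][N@+:4]1(Cc2ccccc2)CCCN(Cc2ccccc2)C[C@@H]1CO.[Br-:6]`, the nitrogen N4 carries a benzyl group and two ring carbons, and it has no hydrogen. One of those ring carbons bears a hydroxymethyl group. The substrate is a seven-membered ring with two nitrogens, and each nitrogen carries a benzyl group. C7 is the methylene carbon of the bromoethane, bonded to a methyl group and to Br6. In the product N4 carries four carbons and a positive charge, and bromide stands alone: N4-C7 forms and C7-Br6 breaks. What happens here is a displacement of halide from an alkyl halide by a tertiary amine.

How high is the saddle point? Does its height depend on the kind of energy? From where is it counted?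

For the height of the saddle point, barriers start from the isolated molecules, in gas-phase electronic energy, save where noted. Both energies and geometries stem from OrbMol v2, a neural network potential. On that footing this step has a 27.0 kcal/mol barrier in electronic energy above the separated molecules. The path began from one initial conformer.

The next kind of energy here is free energy, with low modes treated after Grimme. In that treatment each vibration's entropy lies between that of a harmonic oscillator and that of a free rotor, the softer the vibration the closer to the rotor, while zero-point energy and enthalpy stay harmonic. In free energy the step has a 42.6 kcal/mol barrier in free energy (1 atm, 298 K, low modes after Grimme) above the isolated molecules. In free energy, the barrier from the separated molecules stands 15.6 kcal/mol above its value in electronic energy.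

The reactant side of two partners offers two zeros: the separated molecules and the pair that they form. With the pair as zero, the same saddle point carries a 31.1 kcal/mol barrier in electronic energy above the complex of the two partners. From the complex of the two partners the electronic barrier is 4.1 kcal/mol higher than from the isolated molecules. In free energy the same saddle point carries a 34.7 kcal/mol barrier in free energy above the partners' complex. The potential was built to copy ωB97M-V in def2-TZVPD.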